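`[Rh+2:6]<-1<-2<-3<-4([O:5]C(=[O:3])C)(<-[cH]5[cH]1[cH-]2[cH]3[cH]45)<-[n:2]1c(-c2cnn([cH:1]2)C)c(cnc1N1CCN([C@H](C)C1)C(C1CC1)=O)C#N`

The cyclopentadienyl ring stays on the metal through this step, N2 of the pyrimidine keeps its place, and the nitrile and the methylated piperazine with its cyclopropyl carbonyl ride along untouched. Here is the step: `[Rh+2:6]<-1<-2<-3<-4([O:5]C(=[O:3])C)(<-[cH]5[cH]1[cH-]2[cH]3[cH]45)<-[n:2]1c(-c2cnn([cH:1]2)C)c(cnc1N1CCN([C@H](C)C1)C(C1CC1)=O)C#N>>[Rh+2:6]<-1<-2<-3<-45(<-[O:5]=C([OH:3])C)(<-[cH-]6[cH]4[cH]1[cH]2[cH]36)<-[n:2]1c(N2C[C@@H](C)N(CC2)C(C2CC2)=O)ncc(C#N)c1-c1[c:1]5n(nc1)C`. As drawn, the step is a metalation of an aromatic carbon by rhodium, with the proton passed to a bound carboxylate. An arrow marks a ligand atom that lends electrons to the metal, and arrows from neighbouring carbons stand for one side-on hold. The geometries and energies stem from a neural network potential named OrbMol v2. The ligands on Rh6 at the start include cyclopentadienyl and acetate. With O3 free of the metal, acetate holds Rh6 through O5 alone, and the pyrimidine holds it through N2. At the start C1 is within reach of Rh6, a contact that is not drawn. In the drawing Rh6-C1 and H1-O3 form while C1-H1 breaks. At the end acetic acid sits on Rh6 through O5 with the former H1 on O3, and the pyrazole and pyrimidine grip the metal together through C1 and N2 as a chelate. This is a single step of the cycle, from a complex taken as already formed. The complex is a singly charged cation, computed without a counterion.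

Given the drawing, the type of step and a note on the start, and no number, the forecaster read the bare cyclopentadienyl ring, a weaker donor than a permethylated one, and the cationic charge as signs of an electrophilic Rh6. It noted that N2 held the pyrazole near the metal and that acetate, attached through O5 alone, left O3 free to reach H1. With C1 already touching Rh6, it judged that much of the cost of bringing the carbon to the metal and displacing the other acetate arm had been paid, leaving a modest barrier that mostly reflected the shift of H1 from C1 to O3. It took the C1-H1 bond as relatively acidic, lying next to the ring nitrogen bearing methyl, and it saw the electron-poor pyrimidine with its nitrile making N2 a weaker donor and keeping the metal hungry, and both pointed to an easy, ambiphilic transfer. For the end it pictured a strong bond from the metal to the heteroaryl carbon inside a chelate, with acetic acid still held through O5. It called the step mildly downhill, a carbon-hydrogen bond traded for an oxygen-hydrogen bond and a metal-carbon bond while the anionic oxygen on the metal became a weaker neutral donor. At the saddle point it pictured Rh6-C1 nearly formed and H1 roughly midway, in a slightly early-to-central transfer.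

Here is what the calculation gave along the path. Rh6-C1 moves from 2.59 Å through 2.19 Å at the transition state to 1.99 Å. The forecast of 2.16 Å for Rh6-C1 at the transition state came out 0.03 Å too short. C1-H1 is 1.08 Å at the start and 1.23 Å at the saddle. For C1-H1 at the transition state the guess stood at 1.33 Å, 0.10 Å too long. H1-O3 runs from 1.39 Å in the transition structure to 0.98 Å at the end. The angle C1-H1-O3 measures 177° at the saddle. Picture H1 in transit between C1 and O3, held by both. Rh6-O5 stands at 2.07 Å at the saddle point, against 2.02 Å at the start and 2.14 Å at the end. The angle O5-Rh6-C1 is 93° in the transition state. The angle N2-Rh6-C1 runs from 79° at the transition state to 78° at the end. Acetate stays on the metal through O5 the whole way while its other oxygen takes the hydrogen. OrbMol v2 approximates ωB97M-V/def2-TZVPD; a small network trained at this level on similar steps corrected the electronic energies. Zero-point energy is not part of the electronic energies, while a hydrogen moves in this step. Barriers start from the starting minimum, in gas-phase electronic energy. The calculation finds a 9.7 kcal/mol barrier. One starting conformer underlies the barrier. For the barrier the guess was 10.0 kcal/mol, 0.3 kcal/mol too high. The barrier counts from the form with one free carboxylate arm, not from the chelate. Counted from the start, the final form is 15.8 kcal/mol lower. The profile gives 25.5 kcal/mol for the reverse step. The guess for end minus start, -5.0 kcal/mol, came out 10.8 kcal/mol too high.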